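`C[C:8]#[CH:5].C1CO[BH:3]O1`

Reading the drawing before anything else. C8 carries a methyl group and C5 carries one hydrogen, and these two carbons share the triple bond, so the alkyne has two different ends. The second partner is a five-membered ring with two oxygens and two methylene carbons in it. B3 has three neighbours as drawn: the two ring oxygens and H3.

The whole reaction as drawn: `C[C:8]#[CH:5].C1CO[BH:3]O1>>C/[CH:8]=[CH:5]/[B:3]1OCCO1`.

The step drawn here, read from left to right, is a hydroboration of an alkyne by a free monomeric borane, boron and hydrogen adding to one side over four centres.

Reading left to right, two bonds form, C5-B3 and C8-H3, and one breaks, B3-H3. So the boron ends up on C5, the carbon with its own hydrogen, and H3 ends up on C8, the carbon with the methyl group. C5-C8 is drawn triple on the left and double on the right. The ring stands on B3 on both sides of the arrow, with both its oxygens, and the methyl group stays on C8.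

Open for now: where the transition state lies, how high it stands, and whether it counts as early or late.

Two conventions for these notes. First, here the level is B3LYP-D3(BJ)/def2-SVP in the gas phase, energies are told in electronic energy and a barrier is measured from the complex of the two partners, save where something else is named. For the bonds, the bond orders are of Wiberg's kind, in the IAO basis and the charges are IAO charges.

Now look at C5-B3, C8-H3 and B3-H3 on the climb. 25% into the stretch of the path in which the bonds change, the electronic energy at B3LYP-D3(BJ)/def2-SVP in the gas phase stands at 28.2 kcal/mol above the complex of the two partners; C5-B3 is 1.99 Å long (bond order 0.31), C8-H3 is 2.11 Å long (0.01), B3-H3 is 1.22 Å long (0.88).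

Where does the transition state lie in the stretch over which C5-B3, C8-H3 and B3-H3 change? The transition state is reached at 43% of the stretch of the path in which the bonds change.

How high is the transition state in which B3, H3, C5 and C8 all take part? The climb comes out as a 37.0 kcal/mol barrier above the complex of the two partners, in electronic energy at B3LYP-D3(BJ)/def2-SVP in the gas phase. Beside it stands a 37.4 kcal/mol barrier above the complex of the two partners, in electronic energy at ωB97M-V/def2-TZVP//B3LYP-D3(BJ)/def2-SVP in the gas phase.

Is the transition state for C5-B3, C8-H3 and B3-H3 early or late? Early or late is judged here by the bond orders: on average the three forming and breaking bonds have come 34% of their way at the transition state (early under 40%, late over 60%), which makes it early; the place on the way, in per cent of the stretch, is a second measure. For the same three bonds, along the path the bonds change in one stage.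

Back to C5-B3, C8-H3 and B3-H3, this time at the far end of the stretch. 100% into the stretch of the path in which the bonds change, the electronic energy at B3LYP-D3(BJ)/def2-SVP in the gas phase stands at 15.7 kcal/mol below the complex of the two partners; C5-B3 is 1.53 Å long (bond order 0.96), C8-H3 is 1.11 Å long (0.89), B3-H3 is 2.00 Å long (0.04).

From the point at 100% of that stretch the energy has 30.9 kcal/mol yet to fall to the minimum at the product end of the path. The step has a reaction energy that comes to -46.6 kcal/mol between the minima at the two ends of the path, in electronic energy at B3LYP-D3(BJ)/def2-SVP in the gas phase.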